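`Clc1ccccc1[C:5]#[N+:9][S-:6].CC(C)(C)[C:3]#[CH:1]`

A tert-butyl group sits on C3 of the alkyne `CC(C)(C)[C:3]#[CH:1]`, and C1, the other alkyne carbon, carries one hydrogen. The second molecule, `Clc1ccccc1[C:5]#[N+:9][S-:6]`, is built on a three-atom chain: C5 is triply bonded to N9, and N9 is singly bonded to S6, with the formal positive charge on N9 and the formal negative charge on S6. C5 carries a benzene ring, and the chlorine of that ring stands ortho to the point of attachment. N9 and S6 bear no further substituent. The reacting carbons thus carry, in turn, a tert-butyl group on C3, a hydrogen on C1 and the ortho-chlorophenyl group on C5.

The whole reaction is `Clc1ccccc1[C:5]#[N+:9][S-:6].CC(C)(C)[C:3]#[CH:1]>>CC(C)(C)[c:3]1[s:6][n:9][c:5](-c2ccccc2Cl)[cH:1]1`. The two molecules join at both ends of the three-atom chain. A new bond, C5-C1, forms between the aryl-bearing carbon of the chain and the hydrogen-bearing carbon of the alkyne. A second new bond, S6-C3, forms between the sulfur terminus and the carbon that bears the tert-butyl group. C5-N9 is drawn as a triple bond in the one reactant and as a ring bond in the product, and C1-C3 is drawn as a triple bond in the other reactant and as a ring bond in the product.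

The product, `CC(C)(C)[c:3]1[cH:1][c:5](-c2ccccc2Cl)[n:9][s:6]1`, is an isothiazole: a five-membered ring of one sulfur, one nitrogen and three carbons, with the sulfur and the nitrogen adjacent. In this ring S6 stands between N9 and C3, and C1 stands between C3 and C5. The tert-butyl group stays on C3, next to the ring sulfur. C1 keeps its hydrogen. The ortho-chlorophenyl group stays on C5, next to the ring nitrogen, with its chlorine on the same ring carbon as in the reactant.

This reaction's class has a card, which rests on 41 reactions of our own computing; each is, as drawn, a 1,3-dipolar cycloaddition of a nitrile sulfide to an alkyne, and has a path that joins its two ends; all of them are computed here along the path that bonds the substituted carbon of the alkyne to the sulfur end of the dipole, and pair a nitrile sulfide with a terminal alkyne; of this reaction the same holds, and the card was counted without it. A barrier counts from the separated molecules; all energies are electronic, at ωB97M-V/def2-TZVP//B3LYP-D3(BJ)/def2-SVP in the gas phase. From 5.6 kcal/mol to 11.5 kcal/mol run the middle eight tenths of the card's barriers; their median, 8.4 kcal/mol, is what the card estimates for this reaction. With each member left out in turn, the median of the others misses its barrier by 1.9 kcal/mol on the mean and comes within two kcal/mol for 44% of them. This reaction's barrier from the calculation itself is 11.5 kcal/mol. Against the card's middle eight tenths this barrier lies at the span's upper edge. The estimate is 3.1 kcal/mol too low; this miss is larger than the card's mean error, 1.9 kcal/mol. At the saddle point, for C5-C1 the card's middle eight tenths run from 2.16 Å to 2.36 Å; the median of all, 2.24 Å, is the estimate; the calculated length, 2.24 Å, lies 0.00 Å from it; for S6-C3 the card's middle eight tenths run from 2.71 Å to 3.32 Å; the median of all, 2.85 Å, is the estimate; the calculated length, 2.90 Å, lies 0.05 Å from it. Which of the two forming bonds is the longer, the estimate has right: S6-C3. Judged by how far the bond changes have come, the transition state is early.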